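`c1ccc(-c2cn[c:9]([N:3]=[N+:8]=[N-:2])[n:6]c2)cc1`

On the ring carbon C9 of this pyrimidine stands the azide group, attached through N3, with N8 in the middle of the chain and N2 at its end. As drawn, N8 carries a formal plus charge and N2 a formal minus charge. C9 has a ring nitrogen on each side. One of them is N6, whose neighbours in the ring are C9 and a carbon bearing a hydrogen. The other ring nitrogen has no part in the bond changes. The one further substituent is a phenyl group, on the ring carbon opposite C9. The two ring carbons beside the phenyl-bearing carbon each hold a hydrogen. The starting material is `[N-:2]=[N+:8]=[N:3][c:9]1ncc(-c2ccccc2)c[n:6]1`, a single six-membered heteroaromatic ring with its two substituents.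

The whole event is an attack of the chain end on the ring nitrogen next door. The new bond N6-N2 forms, and C9-N3 gains double-bond character in the same step. No bond breaks, no atom leaves and none arrives, so the product is an isomer of the starting material.

That product is `c1ccc(-c2cn[c:9]3[n:3][n:8][n:2][n:6]3c2)cc1`, a fused pair of rings, one six-membered and one five-membered. The new ring runs from C9 through N3, N8, N2 and N6 and back to C9, and the two rings share the atoms C9 and N6. N6 now has three neighbours: C9, N2 and its ring carbon. The azide chain has disappeared into the new ring, and the drawing of the product carries no formal charges. The phenyl group stays on its original carbon of the six-membered ring, opposite C9.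

This reaction's class has a card, which rests on 38 reactions of our own computing; each is, as drawn, an azide-tetrazole ring closure, and has a path that joins its two ends; all of them start from a 2-azidopyrimidine with a group at position 5. At ωB97M-V/def2-TZVP//B3LYP-D3(BJ)/def2-SVP in the gas phase, all energies are electronic; a barrier counts from the minimum at the reactant end of the path. On the card the middle eight tenths of the barriers run from 23.9 kcal/mol to 24.5 kcal/mol, around a median of 24.2 kcal/mol. How far such an estimate carries, the members show: left out in turn and given the median of the others, they are missed by 0.2 kcal/mol on the mean; for 100% of them the estimate lies within two kcal/mol. Left out in its turn, this reaction is given 24.2 kcal/mol. Calculated, the barrier is 24.0 kcal/mol. That lies at the lower edge of the span of the card's middle eight tenths. The estimate missed by 0.2 kcal/mol, too high; that is about as large as the card's mean error of 0.2 kcal/mol. At the saddle point, for N6-N2 the card's middle eight tenths run from 1.93 Å to 1.94 Å, the card's estimate is 1.93 Å, the calculated length 1.94 Å. By how far its bonds have changed, this is an early transition state.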